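Which groups sit on or next to the reacting atoms in `O=C1CC[N+:7](=[CH2:6])[N-:3]1.COC[CH:9]=[CH2:2]>>COC[C@@H:9]1[N:3]2C(=O)CC[N:7]2[CH2:6][CH2:2]1`?

As drawn, from left to right, this step is a 1,3-dipolar cycloaddition of an azomethine imine to an alkene.

What does the azomethine imine bring? `[CH2:6]=[N+:7]1CCC(=O)[N-:3]1` is a five-membered ring of two nitrogens and three carbons, one of them a carbonyl carbon. N3 stands next to that carbonyl carbon and carries the negative formal charge. N7 carries the positive formal charge and is joined by a double bond to C6, a methylene end outside the ring.

What does the alkene bring? In `[CH2:2]=[CH:9]COC`, C2 is a methylene end, and C9 carries one hydrogen and the methoxymethyl group.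

Which bonds change? C6-C2 forms between the two methylene ends, and N3-C9 forms between the negatively charged nitrogen and the alkene carbon with the methoxymethyl group. C6-N7 drops to a single bond, and C2-C9 drops to a single bond.

What stands at the end? In `COC[C@H:9]1[CH2:2][CH2:6][N:7]2CCC(=O)[N:3]12`, two five-membered rings share both nitrogens, and neither nitrogen bears a formal charge. C9 is a stereocentre bonded to N3.

Nothing was optimised in a solvent model: the gas-phase geometries are kept, and the energy in such a model is computed on them as they are; the barriers told here are electronic energies, all at B3LYP-D3(BJ)/def2-SVP; a barrier is counted from the separated molecules.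

For this step a barrier of 4.6 kcal/mol in a conductor-like polarizable continuum model of acetonitrile stands beside one of 4.0 kcal/mol in the SMD (solvation model based on density) continuum model of acetonitrile; the shift with the change of model is -0.6 kcal/mol.

Among the steps counted for the class, 247 in all, the barrier shifts by a median of -0.7 kcal/mol, in eight of ten steps by -1.2 kcal/mol to -0.4 kcal/mol; this step, itself counted, lies within that span.

As for a further step of this class, take 0.7 kcal/mol off its barrier in the conductor-like model of acetonitrile to estimate the one in the SMD model of acetonitrile; the margin that goes with the estimate is 0.5 kcal/mol (so far does the span reach from its median); no error of a continuum model is in that margin, only the spread of the shift; with 0.5 kcal/mol of margin on 0.7 kcal/mol, eight cases of ten share the sign of the shift, while its size runs from -1.2 kcal/mol to -0.4 kcal/mol.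

For the step at hand, 4.6 kcal/mol less 0.7 kcal/mol gives 3.9 kcal/mol; computed in the SMD model of acetonitrile, the barrier is 4.0 kcal/mol; the two lie 0.1 kcal/mol apart, inside the margin; without the 0.7 kcal/mol of the rule the gap is 0.6 kcal/mol.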